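I start with what is drawn. The diene is `C/C=C/C=C/C(C)=O`, with labels `CC(=O)/[CH:2]=[CH:8]/[CH:6]=[CH:7]/C`. C2 is one end of it and carries an acetyl group. C7 is the other end and carries a methyl group. C8 and C6 are the inner carbons. The partner is `C[N:3]=[O:1]`, a nitrogen-oxygen double bond with a methyl group on N3. The product `CC(=O)[C@H]1C=C[C@@H](C)N(C)O1` is a six-membered ring holding one nitrogen and one oxygen side by side.

Now the bonds. C7-N3 forms. C2-O1 forms. C6-C8 rises to a double bond. C7-C6 drops to a single bond, C8-C2 drops to a single bond, and N3-O1 drops to a single bond. At the transition state the reacting atoms form a ring of six atoms, endo, with the acetyl carbonyl group s-cis to the reacting C2-C8 double bond.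

How high is the climb? The forecaster reasoned that the nitroso group is a strongly electrophilic partner, so that the ease of the step should depend on how much density the diene can offer. It thought that the acetyl group on C2 pulls density out of the end that must bond to oxygen, and it expected this to push the barrier up. The methyl group on C7 was expected to help a little. On the energy of reaction, the forecaster argued that exchanging two pi bonds for two sigma bonds in an unstrained ring should release energy. It expected the weak nitrogen-oxygen single bond and the lost conjugation of the acetyl group to temper that release.

I fix my convention: the level is ωB97M-V/def2-TZVP//B3LYP-D3(BJ)/def2-SVP in the gas phase and the energies are given in electronic energy, unless something else is named; a barrier is counted from the separated molecules. For the saddle point I find a barrier in electronic energy above the separated molecules at ωB97M-V/def2-TZVP//B3LYP-D3(BJ)/def2-SVP in the gas phase that comes to 10.9 kcal/mol. On the height of the step, the blind forecast of 17.0 kcal/mol for the barrier in electronic energy above the separated molecules at ωB97M-V/def2-TZVP//B3LYP-D3(BJ)/def2-SVP in the gas phase came out 6.1 kcal/mol too high. The product side shows a -32.8 kcal/mol reaction energy in electronic energy between the separate, relaxed molecules of the two sides at ωB97M-V/def2-TZVP//B3LYP-D3(BJ)/def2-SVP in the gas phase. The blind forecast of -27.0 kcal/mol for the reaction energy in electronic energy between the separate, relaxed molecules of the two sides at ωB97M-V/def2-TZVP//B3LYP-D3(BJ)/def2-SVP in the gas phase came out 5.8 kcal/mol too high.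

Next question: from where do I count? The two partners form a complex, and from it the calculation has a barrier in electronic energy above the complex of the two partners at ωB97M-V/def2-TZVP//B3LYP-D3(BJ)/def2-SVP in the gas phase that comes to 13.1 kcal/mol. With the geometry's own method, counted from the complex of the two partners the barrier in electronic energy at B3LYP-D3(BJ)/def2-SVP in the gas phase is 3.8 kcal/mol higher than counted from the separated molecules. The depth of the complex is no sharp number here: in a double-zeta basis close partners borrow each other's basis functions, and that lowers both the complex and the transition state by a few kcal/mol against the separated molecules.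

Then the level. I keep the geometries and change only the method: keeping the structures of the saddle point and of the minima on both sides as B3LYP-D3(BJ)/def2-SVP gave them, the barrier in electronic energy above the separated molecules in the gas phase is 1.7 kcal/mol at B3LYP-D3(BJ)/def2-SVP, 9.7 kcal/mol at B3LYP/6-31G(d), 8.2 kcal/mol at M06-2X/6-311+G(d,p), 10.6 kcal/mol at ωB97X-D/def2-TZVP and 10.9 kcal/mol at ωB97M-V/def2-TZVP. I note one shift: in electronic energy in the gas phase, the change from B3LYP-D3(BJ)/def2-SVP to ωB97X-D/def2-TZVP//B3LYP-D3(BJ)/def2-SVP raises the barrier, counted from the separated molecules, by 8.9 kcal/mol.

The medium comes at the end. For acetonitrile, going from the gas phase to the SMD (solvation model based on density) continuum model of acetonitrile at B3LYP-D3(BJ)/def2-SVP, in electronic energy, raises the barrier, counted from the separated molecules, by 1.3 kcal/mol. For toluene, going from the gas phase to the SMD (solvation model based on density) continuum model of toluene at B3LYP-D3(BJ)/def2-SVP, in electronic energy, moves the barrier, counted from the separated molecules, by 0.9 kcal/mol, which counts as about the same.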